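Start with what sits on the reacting atoms in `C/[N:4]=[C:8](\N)[N:7](N)[C:9](=O)O>>C[N:4]([C:9](=O)O)/[C:8](N)=[N:7]/N`. The bonds that change in this step: a carbon-nitrogen bond forms, a carbon-nitrogen bond breaks, a carbon-nitrogen single bond becomes a double bond and a carbon-nitrogen double bond becomes a single bond; the members of its class, steps that start from one molecule, drawn from two public data sets and recomputed here, share this pattern. The class takes in which changing bonds share an atom and leaves out all else in a structure; in size the members go up to 9 non-hydrogen atoms. The reactant is a guanidine: C8 carries three nitrogens. N4 is joined to C8 by the double bond and bears a methyl group. N7 is joined to C8 by a single bond and bears two further groups, an amino group and C9. C9 is the carbon of a carboxylic acid group, with its carbonyl oxygen and its hydroxyl. N7 is the nitrogen of a carbamic acid. The third nitrogen on C8 is an amino group with no label, outside the reacting set. The acid group passes from N7 to N4. N7-C9 breaks and C9-N4 forms. N7-C8 rises to a double bond and C8-N4 drops to a single bond. At the saddle point the reacting atoms N4, C8, N7 and C9 form a ring of four atoms. The product is a carbamic acid again, now on N4, which bears the methyl group, C8 and C9 on three single bonds; N7 is left with its amino group and the double bond to C8. Barriers from the minimum at the reactant end of the path, in electronic energy, in the gas phase, on geometries optimised at B3LYP-D3(BJ)/def2-SVP. At M06-2X/def2-TZVP this step's barrier is 45.7 kcal/mol, at ωB97M-V/def2-TZVP 43.9 kcal/mol: a move by -1.8 kcal/mol. That move has a median of -1.7 kcal/mol in its class (83 steps computed alike) and runs from -2.7 kcal/mol to -1.2 kcal/mol in eight of ten: this step lies inside that span. The barrier at ωB97M-V/def2-TZVP of a next step computed alike is estimated by its barrier at M06-2X/def2-TZVP with the class's median added, give or take 1.0 kcal/mol: the sum lay that near in eight of ten or more of the steps counted. If nothing is added, this step's barrier at M06-2X/def2-TZVP is 1.8 kcal/mol off the one at ωB97M-V/def2-TZVP; once the median is added the distance is 0.1 kcal/mol (the sum: 44.0 kcal/mol): within the allowance. This step is one of the 83 steps counted.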